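`C[S:7]Cc1cccc(F)c1.COC(=O)[CH2:8][Cl:5]`

Notes to self, sulfide plus chloroester. On the sulfur side, S7 is a neutral sulfur with two carbon neighbours: a methyl group and a benzyl group whose ring has a fluorine in the meta position. On the other partner, C8 is a methylene carbon with two hydrogens, and its two heavy neighbours are Cl5 and the carbonyl carbon of a methyl ester. C8 stands right between the chlorine and the ester group, and the fluorine sits on the ring, several bonds away from S7.

Written out, the reaction is `C[S:7]Cc1cccc(F)c1.COC(=O)[CH2:8][Cl:5]>>COC(=O)[CH2:8][S@+:7](C)Cc1cccc(F)c1.[Cl-:5]`. The step drawn here, read from left to right, is a bimolecular alkylation of a sulfide by an alkyl halide to a sulfonium salt.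

Comparing the two sides of the arrow: S7-C8 forms. C8-Cl5 breaks. That is the whole list of bonds that change. In the drawn product S7 has three different carbon groups on it and a formal positive charge, and the drawing gives it a defined configuration. Cl5 stands alone as chloride with a formal negative charge. Two neutral molecules go in, a cation and an anion come out. The methyl group, the benzyl group and the ester group keep their own bonds as drawn, and the ester stays attached to C8 through its carbonyl carbon.

The path runs in one stage. Two conventions for what comes next. The level is B3LYP-D3(BJ)/ma-def2-SVP (with p functions on hydrogen) in a conductor-like polarizable continuum model of acetonitrile and the energies are given in electronic energy, unless something else is named; a barrier is counted from the complex of the two partners; the geometries were optimised in that medium too. The charges are IAO charges and the bond orders are of Wiberg's kind, in the IAO basis.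

The atoms to watch are S7, C8 and Cl5. With C8 as the centre of attention, at 1% of the stretch of the path in which the bonds change the electronic energy at B3LYP-D3(BJ)/ma-def2-SVP (with p functions on hydrogen) in a conductor-like polarizable continuum model of acetonitrile is 4.1 kcal/mol above the complex of the two partners, with S7-C8 at 2.88 Å (bond order 0.05), C8-Cl5 at 1.87 Å (0.89).

Where along this stretch does the transition state lie? The transition state lies at 47% of the stretch of the path in which the bonds change. How far along in bond order is the transition state? The two forming and breaking bonds have made 49% of their change in bond order at the transition state, on average: by that measure (under 40% early, over 60% late) it is central; where it lies on the way, in per cent of the stretch, is another measure. And how high is the barrier? The calculation finds a barrier in electronic energy above the complex of the two partners at B3LYP-D3(BJ)/ma-def2-SVP (with p functions on hydrogen) in a conductor-like polarizable continuum model of acetonitrile that comes to 14.3 kcal/mol. Right beside it stands a barrier in electronic energy above the complex of the two partners at ωB97M-V/def2-TZVP//B3LYP-D3(BJ)/ma-def2-SVP (with p functions on hydrogen) in a conductor-like polarizable continuum model of acetonitrile that comes to 22.7 kcal/mol.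

Back to S7, C8 and Cl5 at the next point: at 49% of the stretch of the path in which the bonds change the electronic energy at B3LYP-D3(BJ)/ma-def2-SVP (with p functions on hydrogen) in a conductor-like polarizable continuum model of acetonitrile is 14.4 kcal/mol above the complex of the two partners, with S7-C8 at 2.43 Å (bond order 0.42), C8-Cl5 at 2.37 Å (0.41). At 49% of that stretch the path is not yet at its end: the energy there lies 18.6 kcal/mol above the minimum at the product end of the path. The step comes with a reaction energy of -4.2 kcal/mol in electronic energy between the minima at the two ends of the path at B3LYP-D3(BJ)/ma-def2-SVP (with p functions on hydrogen) in a conductor-like polarizable continuum model of acetonitrile.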